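To the forecaster, the first thought was that two neighbouring carbons would swap their heteroatom substituents in one motion. The structures themselves show what has to happen. In the reactant `C=[N:4][C@H:3](C)[C@@H:9](N)[OH:7]` the imine nitrogen N4 is bonded to C3, which also carries a methyl group, and the hydroxyl oxygen O7 is bonded to C9, which also carries an amino group. In the product `C=[N:4][C@@H:9](N)[C@H:3](C)[OH:7]` the two have changed places. Between the two pictures C9-N4 forms and C3-O7 forms, while C9-O7 breaks and C3-N4 breaks. The four reacting atoms make up a ring of four atoms at the transition state.

The forecaster reasoned that such a four-centre arrangement would force two electronegative atoms to bridge the same carbon-carbon bond at once. It reasoned that orbital overlap would be poor there, so the barrier should stand above that of an ordinary polar step. The forecaster thought that the lone pair and the pi bond of the imine nitrogen might let N4 bridge with some ease. It reasoned that the amino group could support positive character at C9 as the oxygen departs, and that the methyl group could support C3 to a lesser degree. The forecaster judged that none of these groups would make the exchange easy, so its guess for the barrier should not be moved by them. The forecaster argued that the inventory of bonds would be the same on both sides, so the exchange should be close to thermoneutral. From this and from the symmetric look of the swap, the forecaster concluded that the transition state would be central. Both the breaking C3-N4 bond and the forming C3-O7 bond were expected to be stretched to a similar degree, with the forming one guessed as the slightly longer of the two.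

The geometry of the saddle point comes next. The calculation gives 2.39 Å for C9-N4 and 2.01 Å for C3-O7 and 2.17 Å for C9-O7 and 2.13 Å for C3-N4 at the transition state. The guess that C3-O7 would be slightly longer than C3-N4 does not hold: it is the shorter of the two. On the two bonds to oxygen: C9-O7 at the transition state, 2.17 Å, is longer than C3-O7, 2.01 Å. For what follows, the bond orders are of Wiberg's kind, in the IAO basis and the charges are IAO charges, at B3LYP-D3(BJ)/def2-SVP on the data set's geometries. On the forming pair the calculation finds that the bond order of C3-O7 at the transition state, 0.36, is larger than that of C9-N4, 0.18. On the breaking pair it finds that the bond order of C3-N4 at the transition state, 0.32, is larger than that of C9-O7, 0.20. On the share of change of the two bonds at C3: C3-O7 stands at 36% of its change in bond order at the transition state, and C3-N4 stands at 69% of its change in bond order. For the two bonds at C9: C9-N4 stands at 16% of its change in bond order, and C9-O7 stands at 81% of its change in bond order. Averaged over the ring, the four forming and breaking bonds have made 51% of their change in bond order on average. The two heteroatoms carry, by the calculation, a charge of -0.75 e on O7 and a charge of -0.40 e on N4. The two carbons carry a charge of 0.15 e on C9 and a charge of 0.07 e on C3.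

The question of height remains. A word on convention: unless something else is named, an energy here is an electronic energy at B3LYP-D3/TZVP in the gas phase, and a barrier is counted from the reactant as the data set optimised it on its own. The energies are the RGD1 data set's own, at B3LYP-D3/TZVP; the set assigned the saddle point to this reaction with a trained classifier and reports no path followed from it at a DFT level; bond orders and charges are ours, at B3LYP-D3(BJ)/def2-SVP on the data set's geometries. The calculation gives a barrier of 79.7 kcal/mol in electronic energy at B3LYP-D3/TZVP in the gas phase (above the reactant as the data set optimised it on its own). For the balance of the two sides it gives a reaction energy in electronic energy at B3LYP-D3/TZVP in the gas phase (between the molecules of the two sides, each as the data set optimised it on its own) that comes to 3.3 kcal/mol. The way back shows, by the same calculation, a 76.4 kcal/mol reverse barrier in electronic energy at B3LYP-D3/TZVP in the gas phase (above the product as the data set optimised it on its own).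

Now the verdicts, item by item. On the height: the blind forecast of 55.0 kcal/mol for the barrier in electronic energy at B3LYP-D3/TZVP in the gas phase (above the reactant as the data set optimised it on its own) came out 24.7 kcal/mol too low. On the position of the saddle point: the blind forecast that the transition state would be central holds: the saddle point is central. On the forming bond at C3: the blind forecast of 2.05 Å for C3-O7 at the transition state came out 0.04 Å too long, which counts as a hit. On the breaking bond at C3: the forecast of 1.95 Å for C3-N4 came out 0.18 Å too short.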